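Start with what you can read off the drawing, `CC(=O)O[C:4]1=[CH:8][CH:5]=[CH:6][C@:1]1(C)[CH:2]=O>>CC(=O)O[C:4]1=[C:1](C)[C@@H:6]([CH:2]=O)[CH:5]=[CH:8]1`. C1 is the saturated ring carbon: it bears a methyl group and a formyl group, and the carbon of that formyl group is C2. C1 has two ring neighbours, C4 and C6. C4 bears an acetate group through its oxygen, and C6 bears a hydrogen. The step drawn here, read from left to right, is a [1,5]-sigmatropic shift of an acyl group around a cyclopentadiene ring.

What is the reactant as a whole? It is a ring of five carbon atoms, running C1, C4, C8, C5, C6 and back to C1. The ring holds two double bonds, C8-C4 and C6-C5, joined by the single bond C5-C8. C8 and C5 each bear one hydrogen. C1 has four carbon neighbours and no hydrogen, and it is the stereocentre of the molecule as drawn.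

Which bonds change at the formyl group? C2-C1 breaks and C2-C6 forms. C2 keeps its hydrogen and its double bond to oxygen on both sides of the arrow, so the formyl group itself is drawn unchanged.

And what happens in the ring? C1-C4 rises to a double bond, and C8-C4 drops to a single bond. C5-C8 rises to a double bond, and C6-C5 drops to a single bond. No ring bond breaks, and the ring keeps its five carbon atoms. The acetate group remains on C4, and the methyl group remains on C1.

What is new in the product, `CC(=O)O[C:4]1=[C:1](C)[C@@H:6]([CH:2]=O)[CH:5]=[CH:8]1`? C6 is now the saturated ring carbon and the stereocentre, bearing the formyl group and its hydrogen, while C1 is a doubly bonded ring carbon bearing the methyl group alone.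

B3LYP-D3(BJ)/def2-SVP, gas phase, for energies, geometries and harmonic frequencies alike; in this class one molecule passes through the saddle point, and both barriers count from the reactant at its lowest located minimum. The energy that vibrations keep at absolute zero, the zero-point energy, differs between starting point and saddle point: that difference is added. 14.6 kcal/mol in electronic energy, 13.7 kcal/mol with zero-point energy: a correction of -0.9 kcal/mol. 145 reactions of the class are counted: their median correction is -1.0 kcal/mol, and four of five run from -1.5 kcal/mol to -0.8 kcal/mol. A margin of 0.5 kcal/mol around the electronic barrier less 1.0 kcal/mol took in at least four in five of these reactions: keep it for a further reaction. 14.6 kcal/mol less 1.0 kcal/mol leaves 13.6 kcal/mol; computed: 13.7 kcal/mol; the gap, 0.1 kcal/mol, lies inside the margin.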